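Student: If I quote a barrier for this rearrangement, how far does the number depend on the level at which it is evaluated?

Tutor: Let us begin with the molecule, `C/[CH:5]=[C:8](\O)[CH:9](O)[NH2:6]`. C5 carries a methyl group and a hydrogen and is drawn with a double bond to C8. C8 bears a hydroxyl group and is joined to C9. C9 bears a second hydroxyl group, a hydrogen and the amino nitrogen N6. The product is `C[CH:5]1[C:8](O)([NH2:6])[CH:9]1O`, in which C5, C8 and C9 make up a three-membered carbon ring. To get there, C9-C5 forms and closes that ring. The amino group changes its carbon: C9-N6 breaks and C8-N6 forms. C8-C5 drops to a single bond. At the saddle point the reacting atoms C5, C8, C9 and N6 form a ring of four atoms.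

The saddle point and the minima on both sides of it were optimised at B3LYP-D3(BJ)/def2-SVP, and the other levels are single points on those structures. Two questions are open. What does going to each of the other levels do to the barrier? And how high is the barrier at each of them?

A convention comes before any number: energies are given in electronic energy at B3LYP-D3(BJ)/def2-SVP in the gas phase, unless something else is named, and a barrier is counted from the minimum at the reactant end of the path.

Now the shifts, starting with the level that keeps the basis set of the geometries. Set against B3LYP-D3(BJ)/def2-SVP, B3LYP/def2-SVP//B3LYP-D3(BJ)/def2-SVP moves the barrier, counted from the minimum at the reactant end of the path, by 0.5 kcal/mol, which counts as about the same, both in electronic energy in the gas phase. Next come the two levels with the other basis set. Set against B3LYP-D3(BJ)/def2-SVP, M06-2X/def2-TZVP//B3LYP-D3(BJ)/def2-SVP raises the barrier, counted from the minimum at the reactant end of the path, by 5.6 kcal/mol, both in electronic energy in the gas phase. For the remaining level, set against B3LYP-D3(BJ)/def2-SVP, ωB97M-V/def2-TZVP//B3LYP-D3(BJ)/def2-SVP raises the barrier, counted from the minimum at the reactant end of the path, by 3.3 kcal/mol, both in electronic energy in the gas phase.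

With the shifts told, here are the heights in the same order of levels: the barrier in electronic energy above the minimum at the reactant end of the path in the gas phase, always with the saddle point and the minima on both sides as optimised at B3LYP-D3(BJ)/def2-SVP, comes to 76.2 kcal/mol at B3LYP-D3(BJ)/def2-SVP, 76.7 kcal/mol at B3LYP/def2-SVP, 81.8 kcal/mol at M06-2X/def2-TZVP and 79.5 kcal/mol at ωB97M-V/def2-TZVP.

You also asked what lies at the far end of the path. At the geometry's own level the calculation finds a reaction energy of 10.1 kcal/mol in electronic energy between the minima at the two ends of the path at B3LYP-D3(BJ)/def2-SVP in the gas phase. The single points then yield a reaction energy of 10.6 kcal/mol in electronic energy between the minima at the two ends of the path at B3LYP/def2-SVP//B3LYP-D3(BJ)/def2-SVP in the gas phase. After that comes a reaction energy of 9.5 kcal/mol in electronic energy between the minima at the two ends of the path at M06-2X/def2-TZVP//B3LYP-D3(BJ)/def2-SVP in the gas phase. The series closes with a reaction energy of 10.2 kcal/mol in electronic energy between the minima at the two ends of the path at ωB97M-V/def2-TZVP//B3LYP-D3(BJ)/def2-SVP in the gas phase.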